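The bonds to make and break come first, and I read them off the reaction as drawn: `CCOC(=O)c1ccc(/[N:3]=[CH:4]/[C:8](C)=[N+:6]=[N-:9])cc1>>CCOC(=O)c1ccc(-[n:3]2[cH:4][c:8](C)[n:6][n:9]2)cc1`. One bond forms, N3-N9. No bond is drawn as breaking. As drawn, from left to right, this step is a ring closure of an alpha-diazoimine to a 1,2,3-triazole.

I walk along the reactant atom by atom. N3 carries the benzene ring, and the ester group stands para to it on that ring. N3 is double-bonded to C4. C4 bears one hydrogen and has a single bond to C8. C8 bears the methyl group and is double-bonded to N6. N6 holds the formal positive charge. N9 holds the formal negative charge, and N6-N9 is drawn double. That gives me a chain with N3 at one end and N9 at the other. I count the chain: five atoms. The new ring has five members. It holds three nitrogens and two carbons. In the product the methyl group stays on C8, the hydrogen stays on C4, and the benzene ring stays on N3. The product carries no formal charges. That settles the drawing, and I move on to the calculation.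

I fix the conventions now. The level is B3LYP-D3(BJ)/def2-SVP in the gas phase and the energies are given in electronic energy, unless something else is named; a barrier is counted from the minimum at the reactant end of the path. By bond order is meant the Wiberg bond order in the IAO basis, by charge the IAO charge. I am tracking the new bond N3-N9, and beside it N3-C4, C4-C8 and N6-N9, whose computed orders change along the path.

I start with the gap between N3 and N9. I measure N3-N9 on the path: 25% into the stretch of the path in which the bonds change, the electronic energy at B3LYP-D3(BJ)/def2-SVP in the gas phase stands at 6.7 kcal/mol above the minimum at the reactant end of the path; N3-N9 is 2.34 Å long (bond order 0.26).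

How high is the barrier? The calculation gives a 6.7 kcal/mol barrier in electronic energy above the minimum at the reactant end of the path at B3LYP-D3(BJ)/def2-SVP in the gas phase. Beside it stands a 9.0 kcal/mol barrier in electronic energy above the minimum at the reactant end of the path at ωB97M-V/def2-TZVP//B3LYP-D3(BJ)/def2-SVP in the gas phase.

Where does the transition state lie? The transition state comes at 29% of the stretch of the path in which the bonds change. How do I class that position? Judged by how far the bond changes have come, the transition state is early. Along the path the bonds change in one stage.

Where does N3-N9 reach the middle of its change? N3-N9 reaches half of its change at 63% of the stretch of the path in which the bonds change.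

C4 stands between N3 and C8, and N6 stands between C8 and N9. I return to N3-N9 once more: 98% into the stretch of the path in which the bonds change, the electronic energy at B3LYP-D3(BJ)/def2-SVP in the gas phase stands at 11.9 kcal/mol below the minimum at the reactant end of the path; N3-N9 is 1.44 Å long (bond order 1.13). The point at 98% of that stretch is not the path's end: its energy stands 8.3 kcal/mol above the minimum at the product end of the path. The step comes to a reaction energy of -20.2 kcal/mol in electronic energy between the minima at the two ends of the path at B3LYP-D3(BJ)/def2-SVP in the gas phase.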